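A forecaster who sees `N=[CH2:1].C=C(N)[C:4](C)=[CH2:8]>>[H]/N=[CH:1]/[C:4](C)(C(=C)N)[CH3:8]` would think first of a four-center addition of a carbon-hydrogen bond across a carbon-carbon double bond. In the drawing, partner A is `[CH2:1]=N`, which bears C1 and H1, and partner B is `[CH2:8]=[C:4](C)C(=C)N`, which bears C4 and C8. C1-H1 breaks, C8-H1 and C4-C1 form, and C4-C8 drops to a single bond. C1, H1, C8 and C4 are the reacting atoms, and they form a ring of four atoms at the transition state: three carbons and one hydrogen. C4 carries a methyl group and a carbon that bears the amino group, and that carbon keeps its double bond to a methylene end. C1 keeps its double bond to nitrogen. In the product C4 has four carbon neighbours, and C8 has become a second methyl group on C4.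

The forecaster reasoned that a ring of four atoms is the most demanding arrangement a hydrogen transfer coupled to bond formation can take. The forecaster argued that four-center processes of this kind lack any orbital-symmetry advantage. A quaternary center forming at C4 should add to the barrier. The forecaster mistakenly thought that the amino group, which in fact donates to the methylene end of the enamine double bond, should push electron density toward C8 and make it the nucleophilic terminus, which would suit delivery of the hydrogen there. Even so, the forecaster thought that the C1-H1 bond offers no strong polar driving force. The overall step was expected to pay back something real but moderate. From the ring, the quaternary center and the moderate payoff the forecaster inferred a figure for the barrier. At the transition state the hydrogen should stand roughly midway between C1 and C8, with C1-H1 stretched a bit less than C8-H1 is long, and the transition state as a whole should lie centrally along the path.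

The energies come first. Energies are given in electronic energy at ωB97M-V/def2-TZVP//B3LYP-D3(BJ)/def2-SVP in the gas phase, unless something else is named, and a barrier is counted from the complex of the two partners. Between the two ends of the step the calculation places a reaction energy of -22.6 kcal/mol in electronic energy between the minima at the two ends of the path at ωB97M-V/def2-TZVP//B3LYP-D3(BJ)/def2-SVP in the gas phase. In the energy balance of the saddle point, the 54.7 kcal/mol of electronic energy to distort partner A, the 20.1 kcal/mol of electronic energy to distort partner B and the electronic interaction energy of -17.6 kcal/mol between them add up to the barrier of 57.2 kcal/mol in electronic energy above the separated molecules at B3LYP-D3(BJ)/def2-SVP in the gas phase. Between the partners, the electronic distortion energy of partner B at B3LYP-D3(BJ)/def2-SVP in the gas phase, 20.1 kcal/mol, is smaller than that of partner A, 54.7 kcal/mol. The step itself carries a barrier in electronic energy above the complex of the two partners at ωB97M-V/def2-TZVP//B3LYP-D3(BJ)/def2-SVP in the gas phase that comes to 69.1 kcal/mol. The blind forecast of 43.0 kcal/mol for the barrier in electronic energy above the complex of the two partners at ωB97M-V/def2-TZVP//B3LYP-D3(BJ)/def2-SVP in the gas phase came out 26.1 kcal/mol too low.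

The geometry of the saddle point comes next. The hydrogen starts out with C1-H1 measuring 1.10 Å at the reactant end of the path, and the saddle point has C1-H1 measuring 1.20 Å at the transition state. The forecast of 1.38 Å for C1-H1 came out 0.18 Å too long. On C8 the path ends with C8-H1 measuring 1.10 Å at the product end of the path, and the saddle point has C8-H1 measuring 1.74 Å at the transition state. As to the new bond to hydrogen, the forecast of 1.50 Å for C8-H1 came out 0.24 Å too short. The new carbon-carbon bond stands at C4-C1 measuring 1.73 Å and reaches C4-C1 measuring 1.52 Å at the product end of the path.

For the progress of the bonds, by bond order is meant the Wiberg bond order in the IAO basis, by charge the IAO charge, at B3LYP-D3(BJ)/def2-SVP. The optimised structure has a C4-C1 bond order of 0.71 at the transition state, a C8-H1 bond order of 0.20 and a C1-H1 bond order of 0.72. Between the two carbons of the former double bond it has a C4-C8 bond order of 1.18. C4-C1 has covered 73% of the way to its product bond order, while C8-H1 has covered 20% of the way to its product bond order. C1-H1 has covered 23% of the way to its product bond order. Along the path C4-C1 changes before C8-H1, and along the path C1-H1 lags behind C4-C1. On average the three forming and breaking bonds stand at 39% of their change in bond order at the transition state. The blind forecast that the transition state would be central does not hold: the transition state is early.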